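`CO/[CH:4]=[CH:1]/[CH:8]=[CH2:3].C/[CH:7]=[CH:9]/[N+](=O)[O-]`

Start with the ring of six reacting atoms that the endo saddle point closes: C4, C1, C8, C3 from one molecule, C7 and C9 from the other. Here is the whole step, so that you can trace it with a finger: `CO/[CH:4]=[CH:1]/[CH:8]=[CH2:3].C/[CH:7]=[CH:9]/[N+](=O)[O-]>>CO[C@H:4]1[CH:1]=[CH:8][CH2:3][C@H:7](C)[C@H:9]1[N+](=O)[O-]`. The diene `[CH2:3]=[CH:8]/[CH:1]=[CH:4]/OC` carries a methoxy group on C4. Its partner `C/[CH:7]=[CH:9]/[N+](=O)[O-]` carries a methyl group on C7 and a nitro group on C9.

Which bonds are new? Two bonds form: C3-C7 forms, and C4-C9 forms. What happens inside the diene? C3-C8 drops to a single bond, C1-C4 drops to a single bond, and C8-C1 rises to a double bond. In the partner, C7-C9 drops to a single bond. The product `CO[C@H]1C=CC[C@H](C)[C@H]1[N+](=O)[O-]` is a cyclohexene.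

Now you want a height for the climb, and a height needs a convention. Let us fix it: unless something else is named, an energy here is an electronic energy at B3LYP-D3(BJ)/def2-SVP in the gas phase, and a barrier is counted from the separated molecules. The saddle point and the minima on both sides were optimised at that level; every other level you will hear about is a single point on those geometries.

How high is the barrier at the geometry's own level? For this approach the computed result is a barrier of 6.4 kcal/mol in electronic energy above the separated molecules at B3LYP-D3(BJ)/def2-SVP in the gas phase. And what does the product side return? There the calculation finds a reaction energy of -39.2 kcal/mol in electronic energy between the separate, relaxed molecules of the two sides at B3LYP-D3(BJ)/def2-SVP in the gas phase.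

How does the number read with the other basis set? You now get a barrier of 11.5 kcal/mol in electronic energy above the separated molecules at B3LYP-D3(BJ)/def2-TZVP//B3LYP-D3(BJ)/def2-SVP in the gas phase. As for the shift, in electronic energy in the gas phase, the change from B3LYP-D3(BJ)/def2-SVP to B3LYP-D3(BJ)/def2-TZVP//B3LYP-D3(BJ)/def2-SVP raises the barrier, counted from the separated molecules, by 5.1 kcal/mol. For the two sides of the step this level yields a reaction energy of -31.3 kcal/mol in electronic energy between the separate, relaxed molecules of the two sides at B3LYP-D3(BJ)/def2-TZVP//B3LYP-D3(BJ)/def2-SVP in the gas phase.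

What about the other functional with the original basis set? The single points come out with a barrier of 5.1 kcal/mol in electronic energy above the separated molecules at PBE0-D3(BJ)/def2-SVP//B3LYP-D3(BJ)/def2-SVP in the gas phase. Alongside it stands a reaction energy of -48.2 kcal/mol in electronic energy between the separate, relaxed molecules of the two sides at PBE0-D3(BJ)/def2-SVP//B3LYP-D3(BJ)/def2-SVP in the gas phase. Against the geometry's own level, in electronic energy in the gas phase, the change from B3LYP-D3(BJ)/def2-SVP to PBE0-D3(BJ)/def2-SVP//B3LYP-D3(BJ)/def2-SVP lowers the barrier, counted from the separated molecules, by 1.3 kcal/mol. Outside that comparison, ωB97M-V/def2-TZVP, which benchmarks usually find more accurate, gives this step a barrier of 14.4 kcal/mol and a reaction energy of -41.8 kcal/mol on the same geometries.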